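The question is which bonds change in the step `Fc1c(F)c(F)c([C:2]#[N+:4][S-:5])c(F)c1F.CS[CH:3]=[CH2:6]>>CS[C@@H:3]1[S:5][N:4]=[C:2](c2c(F)c(F)c(F)c(F)c2F)[CH2:6]1`, between which atoms, and what stands at each reacting atom.

The answer starts with the groups on those atoms. In `Fc1c(F)c(F)c([C:2]#[N+:4][S-:5])c(F)c1F` the carbon C2 bears a pentafluorophenyl ring, with fluorine on each of the five ring carbons that are free of the link to C2. In `[CH2:6]=[CH:3]SC`, methyl vinyl sulfide, the carbon C3 bears a methylthio group and one hydrogen, and C6 is a methylene end with two hydrogens and no other group.

As drawn, from left to right, this step is a 1,3-dipolar cycloaddition of a nitrile sulfide to an alkene.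

The nitrile sulfide reacts through the three-atom chain C2, N4, S5. As drawn, N4 has a formal positive charge and S5, at the end of the chain, a formal negative charge. The alkene reacts through its two carbons, C3 and C6. The ends of the chain meet the ends of the double bond, with C2 opposite C6 and S5 opposite C3. Two bonds form: C2-C6 and S5-C3. The double bond C6-C3 drops to a single bond. C2-N4, drawn as a triple bond in the nitrile sulfide, is drawn as a double bond in the product. The bond between nitrogen and sulfur is drawn single on both sides, and the methylthio group keeps its bonds.

The product is a neutral five-membered ring with no formal charges. C2 bears the pentafluorophenyl ring, C6 is a ring methylene, and C3 is a stereocentre that carries the methylthio group, one hydrogen and the ring sulfur S5.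

On geometries from B3LYP-D3(BJ)/def2-SVP throughout: electronic energies in the gas phase, with barriers from the complex of the two partners. Counted from the separated molecules this step's barrier at B3LYP/def2-SVP is 10.0 kcal/mol: the two first bind to a complex 1.9 kcal/mol below them, and it is from that complex that the climb to the saddle point starts; so the barriers here count from it. The depth of the complex is no sharp number here: in a double-zeta basis close partners borrow each other's basis functions, and that lowers both the complex and the transition state by a few kcal/mol against the separated molecules. +0.3 kcal/mol: by so much this step's barrier moves from B3LYP/def2-SVP, 11.9 kcal/mol, to B3LYP-D3(BJ)/def2-SVP, 12.2 kcal/mol. For that change the class's median is -2.7 kcal/mol over 667 steps computed alike; eight of ten lie between -3.8 kcal/mol and -1.2 kcal/mol; this step lies over the upper end of that span. The barrier at B3LYP/def2-SVP with the class's median added came within 1.5 kcal/mol of the barrier at B3LYP-D3(BJ)/def2-SVP in eight of ten or more of these steps: allow for as much on a next step of the class. This step's own sum, 9.2 kcal/mol, misses its barrier at B3LYP-D3(BJ)/def2-SVP by 3.0 kcal/mol: more than the allowance; taken as it is, the barrier at B3LYP/def2-SVP misses that at B3LYP-D3(BJ)/def2-SVP by 0.3 kcal/mol; this step is itself among the 667 steps counted.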